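Where does the moving hydrogen stand at the top of this climb: nearer the carbon it leaves, nearer the carbon it reaches, or midway between them?

The step as drawn is `COC[C:2]([N-:3][N+:8]#[C:6]C)=[C:9](C)[CH3:1]>>COC/[C:2](=[N:3]/[N:8]=[CH:6]/C)[C:9](C)=[CH2:1]`. The step drawn here, read from left to right, is a [1,6] shift of hydrogen from a methyl group, cis to the dipole on the far carbon of the vinyl group, to the nitrile carbon of an N-vinyl nitrile imine, giving an azine. This shift is one of two rival steps of this nitrile imine, and this calculation does not show it to beat the other, ring closure to a 4H-pyrazole.

Start with the drawing. C1 is a methyl carbon on C9, and C9 also carries a second methyl group. C9 is double-bonded to C2, which holds a methoxymethyl group and is joined to N3. N3 bears a formal negative charge and N8 a formal positive one, and N8 is triple-bonded to C6, which carries the remaining methyl group. One bond forms, H1-C6, and one breaks, H1-C1. The rest of the chain has to reorganise as well. C1-C9 rises to a double bond, C9-C2 drops to a single bond, C2-N3 rises to a double bond, and N8-C6 drops to a double bond.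

The hydrogen begins and ends on carbon, and the path opens with H1-C1 measuring 1.11 Å at the reactant end of the path and closes with H1-C6 measuring 1.10 Å at the product end of the path. What happens between those two ends? At the top, H1-C1 at the transition state, 1.33 Å, is shorter than H1-C6, 1.39 Å.

Distance is one measure, and the change in bonding is another. How far has each bond come? The bond orders are of Wiberg's kind, in the IAO basis and the charges are IAO charges, at B3LYP-D3(BJ)/def2-SVP. H1-C6 stands at 44% of its change in bond order at the transition state, and H1-C1 stands at 46% of its change in bond order. At the transition state, H1-C1 and H1-C6 are about equally far along.

How much charge does H1 carry on its way across? The calculation has 0.13 e on H1 at the reactant end of the path and 0.12 e on H1 at the transition state.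

What has happened along the chain at that moment? On the carbon side, the optimised structure has a bond order of 1.28 for C1-C9, a bond order of 1.45 for C9-C2 and a bond order of 1.30 for C2-N3. Toward the far end stand a bond order of 1.37 for N8-N3 and a bond order of 1.96 for N8-C6.

Is there any stopping place along the way? The path runs in one stage, and the saddle point is central.

That leaves the energy, starting with the height of the climb. For what comes next, unless the sentence names something else, read every energy as electronic energy at B3LYP-D3(BJ)/def2-TZVP on geometries from B3LYP-D3(BJ)/def2-SVP in the gas phase and every barrier as measured from the reactant at its lowest located minimum. The calculation gives a 23.5 kcal/mol barrier at B3LYP-D3(BJ)/def2-TZVP//B3LYP-D3(BJ)/def2-SVP in the gas phase, in electronic energy, above the reactant at its lowest located minimum.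

And where does the step end, once the azine `C=C(C)/C(COC)=N\N=C\C` has formed? It ends with a -20.4 kcal/mol reaction energy at B3LYP-D3(BJ)/def2-TZVP//B3LYP-D3(BJ)/def2-SVP in the gas phase, in electronic energy, between the reactant and the product, each at its lowest located minimum.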